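A forecaster saw the structures, the bonds that change, the level and the medium, and it saw none of the calculation's numbers. The reaction as drawn is `c1ccc(CSc2nc(Cc3ccccc3)c[c:6]([Cl:4])n2)cc1.C[S-:8]>>[Cl-:4].C[S:8][c:6]1cc(Cc2ccccc2)nc(SCc2ccccc2)n1`. In the substrate, a pyrimidine ring carries the chlorine Cl4 on the ring carbon C6. S8 is the sulfur of the methanethiolate, and it bears the negative charge. The C6-S8 bond forms and the Cl4-C6 bond breaks. As drawn, the step is an attack of an anionic nucleophile on an aromatic carbon that bears a halogen.

The forecaster reasoned that C6 was strongly activated. It reasoned that C6 lay next to one ring nitrogen and para-like to the other, so both nitrogens could take up the negative charge that builds in the ring. The forecaster thought the benzylthio group a mild donor that should reduce this activation slightly. The benzyl group on the far side of the ring was expected to count for little. The forecaster reasoned that the localised charge on sulfur must be spread into the ring at some cost. The forecaster guessed a barrier by weighing that cost against the activation of C6. The forecaster expected the C6-S8 bond at the transition state to stay clearly longer than in the product. It expected the Cl4-C6 bond to be stretched from its length in the reactant. The forecaster reasoned that chloride departure would accompany the addition and remain behind it.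

Geometries and energies were computed with OrbMol v2, a neural network potential. All is gas phase and electronic energy, with the complex of the two partners as the zero, where nothing else is named. The step has a 10.7 kcal/mol barrier. The blind forecast of 10.0 kcal/mol for the barrier lies 0.7 kcal/mol under the calculated value. For the step as a whole, the calculation arrives at a reaction energy of -31.7 kcal/mol, between the minima at the two ends of the path, where the products lie together as one complex. Only one starting conformer was followed.

Wiberg bond orders and charges come from GFN2-xTB. Between the two partners, the methanethiolate has given up charge at the transition state, and the substrate has taken up charge at the transition state. The two changing bonds of the saddle point carry a bond order of 0.24 for C6-S8 at the transition state and a bond order of 0.94 for Cl4-C6.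

Now the sulfur side. The product has C6-S8 measuring 1.76 Å at the product end of the path. The optimised saddle point has C6-S8 measuring 2.77 Å at the transition state, and the forecast of 2.25 Å for C6-S8 is 0.52 Å shorter than the calculated value.

On the chlorine side, the reactant has Cl4-C6 measuring 1.74 Å at the reactant end of the path. The saddle point shows Cl4-C6 measuring 1.75 Å at the transition state. The forecast of 1.97 Å for Cl4-C6 is 0.22 Å longer than the calculated value. The potential was fitted to reproduce ωB97M-V/def2-TZVPD. The energy of the saddle point was lowered by three tenths of a kcal/mol, a correction fitted to DFT on steps of this kind.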